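The forecaster could see the two molecules, the bonds that change, the level and the medium. It could see no energy, no length, no bond order and no charge from the calculation. The step as drawn is `C[S@:7](=O)C1CC1.Clc1ccc([C:9](=[O:2])[O:3][OH:5])cc1>>C[S@:7](=O)(C1CC1)=[O:5].Clc1ccc([C:9]([OH:2])=[O:3])cc1`. The step drawn here, read from left to right, is an oxidation of a sulfoxide to a sulfone by a peracid. Partner A is `C[S@:7](=O)C1CC1`, which bears S7, and partner B is `[O:2]=[C:9]([O:3][OH:5])c1ccc(Cl)cc1`, which bears O2, O3, O5, H5 and C9. In partner A, S7 carries a methyl group, a cyclopropyl ring and one oxygen. In partner B, C9 carries the chlorine-bearing aromatic ring, the carbonyl oxygen O2 and the peroxide chain through O3 to O5, and H5 is bonded to O5. Four bonds change as drawn: S7-O5 forms, O5-O3 breaks, O5-H5 breaks and H5-O2 forms.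

What should these structures alone lead to? The forecaster reasoned that S7 would use its lone pair to attack O5 along the axis of the O5-O3 bond. It reasoned that the oxygen already on S7 would make the sulfur a weaker nucleophile and would push the barrier up. The chlorine on the ring should make O5 more electrophilic and should ease the barrier somewhat. From these two effects the forecaster inferred a figure for the barrier. The forecaster pictured the O5-O3 bond stretched and the S7-O5 bond partly made at the saddle point, while H5 would still be bonded to O5 and would be displaced slightly toward O2. From that picture the forecaster concluded that the transition state would be central overall.

What does the saddle point look like? The structure located by the calculation has a single imaginary frequency of 337i cm-1, and the path has a single stage. O5-O3 makes up 52% of the stretching of the four forming and breaking bonds in the imaginary mode, and S7-O5 makes up 46% of the stretching of the four forming and breaking bonds in the imaginary mode.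

How long are the changing bonds there? For the bond between sulfur and the transferred oxygen, the calculation has S7-O5 at 1.49 Å at the product end of the path and S7-O5 at 2.19 Å at the transition state. The forecast of 2.00 Å for S7-O5 was 0.19 Å too short.

Now the proton on the peroxide. The optimised structures have O5-H5 at 0.99 Å at the reactant end of the path and O5-H5 at 1.00 Å at the transition state. The forecast of 1.03 Å for O5-H5 was 0.03 Å too long, which counts as a hit.

The two remaining bonds complete the geometry. The peroxide link appears as O5-O3 at 1.43 Å at the reactant end of the path and O5-O3 at 1.75 Å at the transition state, and the link from the proton to the carbonyl oxygen appears as H5-O2 at 1.71 Å and H5-O2 at 1.00 Å at the product end of the path.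

How high is the barrier? The level is ωB97M-V/def2-TZVP//B3LYP-D3(BJ)/def2-SVP in the gas phase and the energies are given in electronic energy, unless something else is named; a barrier is counted from the separated molecules. On the geometries optimised at B3LYP-D3(BJ)/def2-SVP, the saddle point's and those of the minima on both sides, the barrier in electronic energy above the separated molecules in the gas phase comes to 4.9 kcal/mol at B3LYP-D3(BJ)/def2-SVP, 17.8 kcal/mol at M06-2X/6-311+G(d,p), 17.5 kcal/mol at M06-2X/6-31G(d), 19.5 kcal/mol at M06-2X/def2-TZVP and 15.8 kcal/mol at ωB97M-V/def2-TZVP. The blind forecast of 17.0 kcal/mol for the barrier in electronic energy above the separated molecules at ωB97M-V/def2-TZVP//B3LYP-D3(BJ)/def2-SVP in the gas phase was 1.2 kcal/mol too high, which counts as a hit.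

What does the climb consist of, and where does the step end? The electronic distortion energy of partner B at B3LYP-D3(BJ)/def2-SVP in the gas phase, 19.6 kcal/mol, is larger than that of partner A, 5.2 kcal/mol. Against these distortions stands an electronic interaction energy of -19.8 kcal/mol between the two distorted partners at the transition state at B3LYP-D3(BJ)/def2-SVP in the gas phase. The two sides of the step are separated by a reaction energy of -72.4 kcal/mol in electronic energy between the separate, relaxed molecules of the two sides at ωB97M-V/def2-TZVP//B3LYP-D3(BJ)/def2-SVP in the gas phase.

Where has the charge gone at the saddle point? The charges are IAO charges and the bond orders are of Wiberg's kind, in the IAO basis, at B3LYP-D3(BJ)/def2-SVP. Partner A has given up 0.37 e of charge at the transition state, and partner B has taken up 0.37 e of charge at the transition state. On the sulfur the path has a charge of 1.08 e on S7 at the reactant end of the path and a charge of 1.27 e on S7 at the transition state. On the leaving oxygen of the peroxide it has a charge of -0.16 e on O3 at the reactant end of the path and a charge of -0.32 e on O3 at the transition state.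

How far have the bonds come, then? The saddle point carries an S7-O5 bond order of 0.29 and an O5-O3 bond order of 0.56. Around C9 the calculation has an O3-C9 bond order of 1.25 and a C9-O2 bond order of 1.59. S7-O5 has made 26% of its change in bond order, and O5-O3 has made 42% of its change in bond order. H5-O2 has made 9% of its change in bond order, and O5-H5 has made 3% of its change in bond order. The four forming and breaking bonds have made 20% of their change in bond order on average. The blind forecast that the transition state would be central does not hold: the transition state is early.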